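`[CH2:9]=[S+:7][O-:1].C[C:4](C)=[CH:6]C(=O)C(F)(F)F`

Two methyl groups sit on C4 and one trifluoroacetyl group sits on C6, and these are what the alkene carries at its double bond in the reaction as drawn: `[CH2:9]=[S+:7][O-:1].C[C:4](C)=[CH:6]C(=O)C(F)(F)F>>C[C:4]1(C)[CH2:9][S:7][O:1][C@H:6]1C(=O)C(F)(F)F`. As drawn, from left to right, this step is a 1,3-dipolar cycloaddition of a sulfine (a thiocarbonyl oxide) to an alkene.

Take the alkene, `C[C:4](C)=[CH:6]C(=O)C(F)(F)F`, atom by atom. C4 holds no hydrogen: apart from the double bond to C6, its two bonds go to the methyl carbons. C6 holds one hydrogen and is joined to a ketone carbonyl carbon, and that carbonyl carbon carries the trifluoromethyl group on its other side. The carbonyl group therefore stands directly next to C6, and the trifluoromethyl group stands directly next to the carbonyl carbon. As drawn, both come through the step untouched, still attached at C6.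

The sulfine, `[CH2:9]=[S+:7][O-:1]`, has a plain methylene end. C9 bears two hydrogens and is double-bonded to S7, and S7 bears O1. S7 is drawn with a formal positive charge and O1 with a formal negative charge. Hydrogen is all that sits on C9, and S7 and O1 carry no substituents.

Now the changes between the two sides. Two new bonds form. C9-C4 forms, joining the methylene end of the sulfine to the carbon with the two methyl groups. O1-C6 forms, joining the oxygen of the sulfine to the carbon with the trifluoroacetyl group. C9-S7 drops to a single bond. C4-C6 drops to a single bond. S7-O1 is drawn as a single bond on both sides. The product is drawn with no formal charges.

Going round the product, `C[C:4]1(C)[CH2:9][S:7][O:1][C@H:6]1C(=O)C(F)(F)F`, from C4, the chain runs to C9, S7, O1 and C6 and back to C4: one ring holding one sulfur, one oxygen and three carbons. C4 keeps both methyl groups, and C6 keeps its hydrogen and its trifluoroacetyl group. C6 is drawn with a defined configuration.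

In the calculated transition state the reacting atoms form a ring of five atoms, and its shape is exo, with the ketone carbonyl group s-cis to the C4-C6 double bond.

Energies are electronic, at B3LYP-D3(BJ)/def2-SVP in the gas phase, counted from the complex of the two partners; how far a bond has come means the share made of its change in Wiberg bond order between the path's two ends. The barrier comes to 18.5 kcal/mol, the reaction energy to -27.2 kcal/mol. At the saddle point C9-C4 measures 2.00 Å (bond order 0.51) and O1-C6 measures 2.44 Å (bond order 0.24). The 299 steps of its class, computed alike, have a median of 37% for how far the two forming bonds have come at the saddle point, and eight of ten lie between 33% and 39%; here it is 38% on the mean: this step lies at the upper edge of that span. Halved at the median of their reaction energies, -30.6 kcal/mol, these steps show a median of 36% at the saddle points of the more downhill half and of 38% in the other half: in this class the bonds have come less far at the saddle points of the more downhill steps; this step is of the less downhill half. Its class beside two others computed alike, in the order of their median reaction energies; each gives that median and the median of how far the bonds have come at the saddle points: a 1,3-dipolar cycloaddition of a nitrile oxide to an alkene, 1,461 steps: -34.6 kcal/mol, 26%; this step's class, 299 steps: -30.6 kcal/mol, 37%; an electrocyclic ring opening of a cyclobutene, 210 steps: -9.5 kcal/mol, 45%. Oxidised sulfur needs a larger basis than def2-SVP. With the geometries unchanged, a better level, ωB97M-V/def2-TZVP, gives this step a barrier of 27.1 kcal/mol and a reaction energy of -22.5 kcal/mol. At ωB97M-V/def2-TZVP the median reaction energy for this step's class would be about -27 kcal/mol in place of -30.6 kcal/mol. At ωB97M-V/def2-TZVP the median reaction energy for the 1,3-dipolar cycloaddition of a nitrile oxide to an alkene would be about -45 kcal/mol in place of -34.6 kcal/mol.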